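Start with what the drawing shows. In `O=[N+]([O-])[c:4]1[c:8]([O:9][CH2:11][CH:2]=[CH2:3])cc[cH:5][cH:6]1` the ring carbon C8 carries an allyl ether: O9 is bonded to the methylene C11, which leads on to C2 and the terminal alkene carbon C3. The neighbouring ring carbon C4 carries the nitro group in place of a hydrogen. Beyond C4 come C6 and C5, both ordinary ring carbons with a hydrogen each.

The product is `O=[N+]([O-])[C@:4]1([CH2:3][CH:2]=[CH2:11])[C:8](=[O:9])C=C[CH:5]=[CH:6]1`. To get there, C4-C3 forms and O9-C11 breaks. C8-O9 rises to a double bond, giving a ketone, and C11-C2 rises to a double bond while C2-C3 drops to a single bond, so the allyl group arrives turned end for end. C4 ends up with four substituents: the nitro group, the allyl group, the carbonyl carbon C8 and C6. The benzene ring has become a cyclohexadienone.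

At the saddle point, six of the labelled atoms form a ring, in a boat shape, and a bond that changes lies outside that ring. The saddle point and the minima on both sides were optimised at B3LYP-D3(BJ)/def2-SVP; the other levels are single points on those geometries.

How high is the climb for an allyl group landing on a carbon that already bears a nitro group? And how does that number differ with the level named beside it? On conventions, what follows is electronic energy at B3LYP-D3(BJ)/def2-SVP in the gas phase wherever nothing else is named, with each barrier counted from the reactant at its lowest located minimum.

The shifts come ahead of the barriers. For the dispersion term, at B3LYP-D3(BJ)/def2-SVP, in electronic energy, the D3(BJ) dispersion term lowers the barrier, counted from the reactant at its lowest located minimum, by 3.8 kcal/mol. For the other basis set, set against B3LYP-D3(BJ)/def2-SVP, B3LYP-D3(BJ)/6-31G(d)//B3LYP-D3(BJ)/def2-SVP lowers the barrier, counted from the reactant at its lowest located minimum, by 1.5 kcal/mol, both in electronic energy in the gas phase.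

Now the barriers themselves: on the geometries optimised at B3LYP-D3(BJ)/def2-SVP, the saddle point's and those of the minima on both sides, the barrier in electronic energy above the reactant at its lowest located minimum in the gas phase comes to 36.8 kcal/mol at B3LYP-D3(BJ)/def2-SVP, 40.7 kcal/mol at B3LYP/def2-SVP and 35.3 kcal/mol at B3LYP-D3(BJ)/6-31G(d).

What does the product cost against the ether? With the geometry's own level the computed answer is a reaction energy in electronic energy between the separate, relaxed molecules of the two sides at B3LYP-D3(BJ)/def2-SVP in the gas phase that comes to 10.8 kcal/mol. Leaving out the dispersion term yields a reaction energy in electronic energy between the separate, relaxed molecules of the two sides at B3LYP/def2-SVP//B3LYP-D3(BJ)/def2-SVP in the gas phase that comes to 13.0 kcal/mol. The third level returns a reaction energy in electronic energy between the separate, relaxed molecules of the two sides at B3LYP-D3(BJ)/6-31G(d)//B3LYP-D3(BJ)/def2-SVP in the gas phase that comes to 10.1 kcal/mol.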